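Start with the bonds in `C[S:5](C)=O.Fc1c(F)c(F)c([C:7](=[O:3])[O:4][OH:6])c(F)c1F>>C[S:5](C)(=O)=[O:6].Fc1c(F)c(F)c([C:7]([OH:3])=[O:4])c(F)c1F`: S5-O6 and H6-O3 have to be made, O6-H6 and O6-O4 have to be broken. The step drawn here, read from left to right, is an oxidation of a sulfoxide to a sulfone by a peracid. The barrier is computed for the neutral sulfoxide and the neutral peracid in the gas phase, so it gives no rate, and this step alone does not show how a sulfoxide compares with its sulfide. What do you have on the left? The sulfoxide is `C[S:5](C)=O`, dimethyl sulfoxide, and its sulfur, S5, carries two methyl groups and one oxygen. The peracid is `[O:3]=[C:7]([O:4][OH:6])c1c(F)c(F)c(F)c(F)c1F`. Where is its reacting end? Walk out from the ring, a benzene ring with five fluorine atoms, and you reach C7, the carbonyl carbon. C7 has a double bond to O3 and a single bond to O4. O4 is joined to O6, and O6 carries H6. Which atoms of this chain matter to you? The oxygen that S5 receives is O6, the end of the peroxy group. The atom that receives H6 is O3, in the same molecule, with C7 and O4 lying between O3 and O6. And the carbon-oxygen bonds at C7? C7-O3 drops to a single bond, and O4-C7 rises to a double bond. What is new on the right? In the sulfone, `C[S:5](C)(=O)=[O:6]`, S5 bears two methyl groups and two oxygens, O6 being the new one. In the acid, `[O:4]=[C:7]([OH:3])c1c(F)c(F)c(F)c(F)c1F`, O4 is now the carbonyl oxygen on C7, and O3 is a hydroxyl oxygen bearing the former H6. Counted from the separated molecules: electronic energies, gas phase, geometries from B3LYP-D3(BJ)/def2-SVP throughout. This step's barrier is 3.0 kcal/mol at B3LYP-D3(BJ)/def2-SVP and 13.9 kcal/mol at ωB97M-V/def2-TZVP: it moves by +10.9 kcal/mol. In its class, 44 steps computed alike, the same change comes to +11.9 kcal/mol in the median and to between +11.0 kcal/mol and +13.0 kcal/mol in eight of ten: this step lies under the lower end of that span. To estimate the barrier at ωB97M-V/def2-TZVP of a next step computed alike, take its barrier at B3LYP-D3(BJ)/def2-SVP, add the median of the class and keep 1.1 kcal/mol as allowance; eight of ten or more of the counted steps lay inside. With nothing added this step's barriers at B3LYP-D3(BJ)/def2-SVP and at ωB97M-V/def2-TZVP lie 10.9 kcal/mol apart; the class's median added gives a sum of 14.9 kcal/mol, 1.0 kcal/mol away: within the allowance; the allowance is the longer of the span's two sides from the median, so a step beyond the end nearer the median can still lie within the allowance. The 44 steps counted include this step.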